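The bonds to be made and broken carry their atom labels in the reaction as drawn: `O=[N+]([O-])c1ccc([C@@:3]2(C(F)(F)F)[CH2:2][C:4](=O)[O:8]2)cc1>>O=[C:4]=[CH2:2].O=[N+]([O-])c1ccc([C:3](C(F)(F)F)=[O:8])cc1`. As drawn, from left to right, this step is a [2+2] cycloreversion of a beta-lactone to a ketene and a carbonyl compound.

The reactant is a four-membered lactone. Its ring runs from C3 to the methylene carbon C2, on to the carbonyl carbon C4, on to the ring oxygen O8, and back to C3. All four ring atoms carry labels, and each of them changes its bonding in this step. C3 is a quaternary carbon and a stereocentre: besides C2 and O8 it bears a trifluoromethyl group and a benzene ring, and that ring carries a nitro group para to C3. C2 bears two hydrogens beside its two ring neighbours. C4 bears the carbonyl oxygen outside the ring, which has no label and keeps its double bond to C4 on both sides of the arrow. O8 is singly bonded to C3 and to C4.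

Two ring bonds break: C2-C3 and O8-C4. These two bonds share no atom, so the ring opens into two fragments. C2-C4 rises to a double bond, and C3-O8 rises to a double bond. The fragment with C2 and C4 is the ketene, with C4 doubly bonded to C2 and to its oxygen, and C2 a methylene end. The other fragment is a ketone with O8 as its carbonyl oxygen, and the stereocentre at C3 is gone. The atoms of the lactone are exactly the atoms of the two products: nothing is added and nothing leaves.

Both barriers are electronic energies in the gas phase, counted from the reactant at its lowest located minimum, on geometries from B3LYP-D3(BJ)/def2-SVP. Between B3LYP-D3(BJ)/def2-SVP and ωB97M-V/def2-TZVP this step's barrier moves by +4.4 kcal/mol: from 53.1 kcal/mol to 57.5 kcal/mol. The class's own record, 161 steps computed alike: a median move of +5.4 kcal/mol, eight of ten from +3.5 kcal/mol to +7.9 kcal/mol: this step lies inside that span. In eight of ten or more of these steps the class's median, added to the barrier at B3LYP-D3(BJ)/def2-SVP, gave the barrier at ωB97M-V/def2-TZVP to within 2.5 kcal/mol: on a next step of the class computed alike allow for that much. Tried on this step: 58.5 kcal/mol expected, 57.5 kcal/mol found at ωB97M-V/def2-TZVP: off by 1.0 kcal/mol, inside the allowance.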